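Which groups sit on the atoms that have to react? The drawing settles that much: `C[N:8]=[N+:9]=[N-:3].Fc1cccc([C:6]#[CH:2])c1>>C[n:8]1[n:9][n:3][cH:2][c:6]1-c1cccc(F)c1`. On the azide, N8 carries the methyl group, N9 stands in the middle, and N3 at the other end carries no group. On the alkyne, C6 bears the phenyl ring, with its fluorine meta to the triple bond, and C2 bears one hydrogen. As drawn, from left to right, this step is a 1,3-dipolar cycloaddition of an azide to an alkyne. Two bonds must form, N8-C6 and N3-C2. The drawn product is a five-membered ring with the methyl group on N8 and the aryl group on the neighbouring C6.

Two things have to be known now. How high is the barrier of this step? And how much of that number belongs to the level of theory, with the structures held as they are?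

The saddle point and the minima on both sides were optimised at B3LYP-D3(BJ)/def2-SVP. At the saddle point the reacting atoms form a ring of five atoms. Every other level below is a single point on those geometries. Energies are given in electronic energy at B3LYP-D3(BJ)/def2-SVP in the gas phase and a barrier is counted from the separated molecules, unless something else is named. For the geometry's own level, the calculation gives a barrier of 13.3 kcal/mol in electronic energy above the separated molecules at B3LYP-D3(BJ)/def2-SVP in the gas phase. The step as a whole comes with a -74.2 kcal/mol reaction energy in electronic energy between the separate, relaxed molecules of the two sides at B3LYP-D3(BJ)/def2-SVP in the gas phase.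

What happens if the basis set stays and only the method is exchanged? On those geometries, this exchange brings a barrier of 19.7 kcal/mol in electronic energy above the separated molecules at B3LYP/def2-SVP//B3LYP-D3(BJ)/def2-SVP in the gas phase. Its companion for the two ends of the step is a -67.6 kcal/mol reaction energy in electronic energy between the separate, relaxed molecules of the two sides at B3LYP/def2-SVP//B3LYP-D3(BJ)/def2-SVP in the gas phase. Going from B3LYP-D3(BJ)/def2-SVP to B3LYP/def2-SVP//B3LYP-D3(BJ)/def2-SVP, in electronic energy in the gas phase, raises the barrier, counted from the separated molecules, by 6.4 kcal/mol.

Three levels remain, and they share a basis set different from the one used so far. Each has to be checked on its own, one functional after another. What does the next one say? On the same geometries, it brings a barrier of 16.1 kcal/mol in electronic energy above the separated molecules at PBE0-D3(BJ)/def2-TZVP//B3LYP-D3(BJ)/def2-SVP in the gas phase, alongside a -77.3 kcal/mol reaction energy in electronic energy between the separate, relaxed molecules of the two sides at PBE0-D3(BJ)/def2-TZVP//B3LYP-D3(BJ)/def2-SVP in the gas phase. Going from B3LYP-D3(BJ)/def2-SVP to PBE0-D3(BJ)/def2-TZVP//B3LYP-D3(BJ)/def2-SVP, in electronic energy in the gas phase, raises the barrier, counted from the separated molecules, by 2.8 kcal/mol.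

And the second of the three? Here the calculation arrives at a barrier of 21.4 kcal/mol in electronic energy above the separated molecules at M06-2X/def2-TZVP//B3LYP-D3(BJ)/def2-SVP in the gas phase. The two ends of the step stand apart by a -71.4 kcal/mol reaction energy in electronic energy between the separate, relaxed molecules of the two sides at M06-2X/def2-TZVP//B3LYP-D3(BJ)/def2-SVP in the gas phase. Going from B3LYP-D3(BJ)/def2-SVP to M06-2X/def2-TZVP//B3LYP-D3(BJ)/def2-SVP, in electronic energy in the gas phase, raises the barrier, counted from the separated molecules, by 8.1 kcal/mol.

One level is still open. Its barrier is a barrier of 18.8 kcal/mol in electronic energy above the separated molecules at ωB97M-V/def2-TZVP//B3LYP-D3(BJ)/def2-SVP in the gas phase, and its figure for the whole step is a -74.5 kcal/mol reaction energy in electronic energy between the separate, relaxed molecules of the two sides at ωB97M-V/def2-TZVP//B3LYP-D3(BJ)/def2-SVP in the gas phase. Going from B3LYP-D3(BJ)/def2-SVP to ωB97M-V/def2-TZVP//B3LYP-D3(BJ)/def2-SVP, in electronic energy in the gas phase, raises the barrier, counted from the separated molecules, by 5.5 kcal/mol.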